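On the left of `C[C:9](=O)[OH:8].C=[C:7]=[CH:2]C>>C=[C:7]([OH:8])[C@H:2](C)[C:9](C)=O` stand two molecules: acetic acid, with a methyl group and a carbonyl oxygen on the reacting carbon C9 and a hydrogen on its reacting oxygen O8, and an allene, whose central carbon C7 bears a methylene end and whose neighbour C2 bears a methyl group and a hydrogen. A carbon-carbon bond forms, a carbon-oxygen bond forms, a carbon-oxygen bond breaks and a carbon-carbon double bond becomes a single bond: this step and the other members of its class, steps that start from two molecules, taken from a public data set and computed anew, share this pattern of bonds. The sorting looks at the changing bonds and at which of them share an atom, at nothing beyond in the molecules; the members hold up to 10 non-hydrogen atoms. The acid is split at the single bond between its carbonyl carbon and its hydroxyl oxygen: C9-O8 breaks. The two parts of the acid end up on neighbouring carbons of the allene. C9, with its methyl group and carbonyl oxygen, is joined to C2: C9-C2 forms. O8, with its hydrogen, is joined to C7: O8-C7 forms. C2-C7, drawn double in the allene, drops to a single bond. At the saddle point C9, O8, C7 and C2 form a ring of four atoms. New in the single product molecule are an enol hydroxyl group on C7 and an acetyl group on C2, and C2 is now drawn as a stereocentre with one defined configuration. Gas phase, electronic energies, barriers from the separated molecules; the geometries come from B3LYP-D3(BJ)/def2-SVP. At B3LYP-D3(BJ)/def2-SVP this step's barrier is 52.0 kcal/mol, at ωB97M-V/def2-TZVP 55.7 kcal/mol: a move by +3.7 kcal/mol. The 179 steps of its class computed alike show +5.3 kcal/mol in the median for that change, eight of ten between +2.7 kcal/mol and +9.2 kcal/mol: this step lies inside that span. A next step of this class computed alike: its barrier at B3LYP-D3(BJ)/def2-SVP plus the class's median, give or take 3.9 kcal/mol, is what to expect at ωB97M-V/def2-TZVP: it held in eight of ten or more of these steps. With nothing added this step's barriers at B3LYP-D3(BJ)/def2-SVP and at ωB97M-V/def2-TZVP lie 3.7 kcal/mol apart; with the median added the sum reads 57.3 kcal/mol and misses by 1.6 kcal/mol: within the allowance. This step is one of the 179 steps counted.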